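`C[C:7](C)(c1ccc(Br)cc1)[C:4](=[O:9])[N-:1][Br:5]`

A: C7 carries two methyl groups and a bromophenyl ring, and it is bonded to the carbonyl carbon C4, which holds O9. Also on C4 sits N1, formally negative, with Br5 attached. The step as drawn is `C[C:7](C)(c1ccc(Br)cc1)[C:4](=[O:9])[N-:1][Br:5]>>C[C:7](C)(c1ccc(Br)cc1)[N:1]=[C:4]=[O:9].[Br-:5]`. As drawn, from left to right, this step is a Hofmann rearrangement of an N-haloamide anion to an isocyanate and a halide ion.

B: What has to change?

A: C7-N1 forms, while C7-C4 and N1-Br5 break. C4-N1 rises to a double bond.

B: So C7 moves from C4 to N1, and Br5 departs from N1. Are these separate events, with an intermediate between them, or do they belong to one passage?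

A: The path has a single stage.

B: Then all three bonds are in play at one saddle point. How long are they there?

A: The optimised structure has C7-N1 at 2.28 Å and C7-C4 at 1.87 Å and N1-Br5 at 2.49 Å at the transition state. The breaking bonds start from a C7-C4 distance of 1.58 Å at the reactant end of the path and an N1-Br5 distance of 1.96 Å. The new bond ends with a C7-N1 distance of 1.46 Å at the product end of the path.

B: How far has each bond come in electronic terms?

A: By bond order is meant the Wiberg bond order in the IAO basis, by charge the IAO charge, at B3LYP-D3(BJ)/ma-def2-SVP (with p functions on hydrogen). For the forming bond, C7-N1 has made 19% of its change in bond order at the transition state. Of the breaking bonds, C7-C4 has made 47% of its change in bond order, and N1-Br5 has made 60% of its change in bond order.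

B: Between C7-N1 and N1-Br5, which moves first?

A: Along the path C7-N1 lags behind N1-Br5.

B: And where does the saddle point lie between the two ends?

A: The saddle point is central, and the three forming and breaking bonds have made 42% of their change in bond order on average at the transition state.

B: Which atom takes up the negative charge as Br5 departs?

A: The departing bromine holds -0.10 e on Br5 at the reactant end of the path and then -0.64 e on Br5 at the transition state. The nitrogen it is leaving holds -0.58 e on N1 at the reactant end of the path and then -0.38 e on N1 at the transition state.

B: How high is the pass, then?

A: What follows is electronic energy at ωB97M-V/def2-TZVP on geometries from B3LYP-D3(BJ)/ma-def2-SVP (with p functions on hydrogen) in a conductor-like polarizable continuum model of water, with each barrier counted from the reactant at its lowest located minimum, wherever nothing else is named; the geometries were optimised in that medium too. The climb comes out as a barrier of 21.5 kcal/mol at ωB97M-V/def2-TZVP//B3LYP-D3(BJ)/ma-def2-SVP (with p functions on hydrogen) in a conductor-like polarizable continuum model of water, in electronic energy, above the reactant at its lowest located minimum.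

B: And where does the step end?

A: The calculation gives a reaction energy of -40.2 kcal/mol at ωB97M-V/def2-TZVP//B3LYP-D3(BJ)/ma-def2-SVP (with p functions on hydrogen) in a conductor-like polarizable continuum model of water, in electronic energy, between the separate, relaxed molecules of the two sides.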